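What does the step `[H]/N=[C:5]([C:1](=O)O)/[CH:9]=[CH:8]\[CH3:2]>>N=[C:5]=[CH:9][CH:8]=[CH2:2].O=[CH:1]O` do to its bonds, and where does its barrier stand among the steps of its class?

The bond C1-H2 has to be made, and the bonds C2-H2 and C1-C5 have to be broken; three carbon-carbon bonds along the chain, C2-C8, C9-C8 and C5-C9, change their order as well. The steps of its class are taken from two public data sets and computed anew: those in which the same pattern of bonds between the same elements forms, breaks and changes in order.

The reactant `[H]/N=[C:5](/[CH:9]=[CH:8]\[CH3:2])[C:1](=O)O` is one open-chain molecule with five carbons in its chain. C1 is the carboxyl carbon, bearing a doubly bonded oxygen and a hydroxyl group. C5, its neighbour, is an imine carbon: it is doubly bonded to a nitrogen that bears one hydrogen, and its third bond runs to C9. C9 and C8 each bear one hydrogen and are joined by the double bond C9-C8, drawn with C5 and C2 cis. C2 ends the chain as a methyl carbon with three hydrogens, and H2 is one of these. The reactant carries no formal charge, and neither product does. The hydroxyl group, the doubly bonded oxygen and the imine nitrogen with its hydrogen keep the bonds they have as drawn.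

H2 leaves C2 and forms the new bond C1-H2. C1-C5 breaks, and the carboxyl carbon parts from the chain. C2-C8 rises to a double bond, C9-C8 drops to a single bond, and C5-C9 rises to a double bond. At the saddle point the reacting atoms C1, H2, C2, C8, C9 and C5 form a ring of six atoms. The products are `[CH2:2]=[CH:8][CH:9]=[C:5]=N`, a ketenimine in which C5 bears double bonds to nitrogen and to C9 and C2 is a methylene end, and `O=[CH:1]O`, formic acid, with the former H2 on C1.

On geometries from B3LYP-D3(BJ)/def2-SVP throughout: electronic energies in the gas phase, with barriers from the minimum at the reactant end of the path. This step's barrier reads 66.4 kcal/mol at M06-2X/def2-TZVP and 68.2 kcal/mol at ωB97M-V/def2-TZVP, a move by +1.8 kcal/mol. Over 30 steps of the class, computed alike, that change has a median of +1.0 kcal/mol; its middle eight tenths run from +0.4 kcal/mol to +1.8 kcal/mol: this step lies at the upper edge of that span. A next step of this class computed alike: its barrier at M06-2X/def2-TZVP plus the class's median, give or take 0.8 kcal/mol, is what to expect at ωB97M-V/def2-TZVP: it held in eight of ten or more of these steps. On this step itself 66.4 kcal/mol with the median added gives 67.4 kcal/mol, 0.8 kcal/mol from the 68.2 kcal/mol at ωB97M-V/def2-TZVP: within that allowance; with nothing added the two barriers lie 1.8 kcal/mol apart; this step is one of the 30 steps counted.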